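Which bonds have to be made and broken in `O=C(c1cc[c:6]([C:4](=O)[N:1]=[N+:2]=[N-:7])cc1)C(F)(F)F>>[N:7]#[N:2].O=C(c1cc[c:6]([N:1]=[C:4]=O)cc1)C(F)(F)F`?

The step drawn here, read from left to right, is a Curtius rearrangement.

C6-N1 forms, while C6-C4 and N1-N2 break. C4-N1, a single bond on the left, rises to a double bond. Those are the changes among the heavy atoms of the chain; the question now is what carries them.

What is the starting molecule? It is `O=C(c1cc[c:6]([C:4](=O)[N:1]=[N+:2]=[N-:7])cc1)C(F)(F)F`, an acyl azide on a six-membered benzene ring. The ring carbon C6 has two ring neighbours and C4 as its third partner. C4 is a carbonyl carbon: it bears a double bond to its oxygen, and its remaining partner is N1. N1 has only C4 and N2 as neighbours. The chain of three nitrogens runs N1, N2, N7, with double bonds along it, a formal positive charge on N2 and a formal negative charge on N7. The ring carbon opposite C6 carries a trifluoroacetyl group, a ketone carbonyl with a trifluoromethyl group on it. That group has no bond among the changes of this step.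

What leaves the molecule? N2 and N7 depart as dinitrogen, `[N:7]#[N:2]`. Their bond, drawn double in the azide, is drawn triple here, and both formal charges are gone.

What is new in the organic product, `O=C(c1cc[c:6]([N:1]=[C:4]=O)cc1)C(F)(F)F`? It is an isocyanate: the ring carbon C6 now bears N1 in the place of C4, and N1 has C6 and C4 as its two neighbours. C4 holds two double bonds, one to N1 and one to its oxygen.

Both barriers are electronic energies in the gas phase, counted from the reactant at its lowest located minimum, on geometries from B3LYP-D3(BJ)/def2-SVP.

Between M06-2X/def2-TZVP and ωB97M-V/def2-TZVP this step's barrier moves by -4.3 kcal/mol: from 36.0 kcal/mol to 31.7 kcal/mol.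

Its class, 203 steps computed alike, has a median of -3.8 kcal/mol for that change, with eight of ten from -4.3 kcal/mol to -3.4 kcal/mol: this step lies at the lower edge of that span.

In eight of ten or more of these steps the class's median, added to the barrier at M06-2X/def2-TZVP, gave the barrier at ωB97M-V/def2-TZVP to within 0.5 kcal/mol: on a next step of the class computed alike allow for that much.

For this step too the sum came within the allowance: 32.2 kcal/mol, 0.5 kcal/mol from its barrier at ωB97M-V/def2-TZVP.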